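Notes to self, on this one step. Start at the reactant end, where every bond is still as drawn in the two partners. The reaction as drawn: `C[N-:8][N+:3]#[C:5]c1ccc(F)cc1.CO[C:4]#[C:2]C>>CO[c:4]1[c:5](-c2ccc(F)cc2)[n:3][n:8](C)[c:2]1C`. As drawn, from left to right, this step is a 1,3-dipolar cycloaddition of a nitrile imine to an alkyne.

Read the left side carefully. In `C[N-:8][N+:3]#[C:5]c1ccc(F)cc1` the chain runs from the methyl group to N8, then N3, then C5, and C5 carries the fluorophenyl ring. N8 has the formal minus charge, N3 has the formal plus, and C5-N3 is drawn as a triple bond. In `C[C:2]#[C:4]OC` the triple bond is C4-C2: C4 bears the methoxy group and C2 bears a methyl group.

Now the right side. `CO[c:4]1[c:5](-c2ccc(F)cc2)[n:3][n:8](C)[c:2]1C` has a five-membered ring, and going round it gives C4, C5, N3, N8, C2. The methoxy group stays on C4, the fluorophenyl ring on C5, and there is one methyl group each on N8 and C2. N3-N8, C5-N3 and C4-C2 are all ring bonds on this side.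

Comparing the two sides, two bonds form: C5-C4 and N8-C2. The carbon C5 of one partner joins the oxygen-bearing carbon C4 of the other, and N8 joins the methyl-bearing carbon C2. The methoxy oxygen, both methyl groups and the fluorophenyl ring keep their bonds as drawn. The drawing tells me which atoms end up joined. Heights and places on the path have to come from the calculation.

Two conventions for what comes next. Here the level is B3LYP-D3(BJ)/def2-SVP in the gas phase, energies are told in electronic energy and a barrier is measured from the complex of the two partners, save where something else is named. By bond order is meant the Wiberg bond order in the IAO basis.

Now the path. Where does the transition state lie? 16% of the stretch of the path in which the bonds change lies before the transition state. How high does it stand? The calculation gives a barrier that comes to 12.9 kcal/mol above the complex of the two partners, in electronic energy at B3LYP-D3(BJ)/def2-SVP in the gas phase. Beside it stands a barrier that comes to 14.3 kcal/mol above the complex of the two partners, in electronic energy at ωB97M-V/def2-TZVP//B3LYP-D3(BJ)/def2-SVP in the gas phase.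

Next, the atoms C5 and C4, and N8 and C2. Once 16% of the stretch of the path in which the bonds change lies behind, the electronic energy at B3LYP-D3(BJ)/def2-SVP in the gas phase has come to 12.9 kcal/mol above the complex of the two partners; C5-C4 measures 2.33 Å (bond order 0.21), N8-C2 measures 2.53 Å (0.16).

How far have the forming bonds come at the transition state? At the transition state the two forming bonds stand, on average, at 15% of their change in bond order; under 40% counts as early and over 60% as late, so it is early; the per cent of the stretch measures something else, the place on the way. The path has a single stage.

What do C5-C4 and N8-C2 look like toward the close of the stretch? Once 98% of the stretch of the path in which the bonds change lies behind, the electronic energy at B3LYP-D3(BJ)/def2-SVP in the gas phase has come to 93.3 kcal/mol below the complex of the two partners; C5-C4 measures 1.45 Å (bond order 1.20), N8-C2 measures 1.40 Å (1.16).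

The path goes on beyond the point at 98% of that stretch: the energy there is still 13.5 kcal/mol above the minimum at the product end of the path. The calculation gives a -106.8 kcal/mol reaction energy between the minima at the two ends of the path, in electronic energy at B3LYP-D3(BJ)/def2-SVP in the gas phase.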